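`CC[C:6]12O[N:3]1[C:5](O)=[CH:8]2`

A: Begin with the smallest ring that holds the breaking bond. It has three atoms: C6, N3 and the oxygen that bridges them. The reactant is `CC[C:6]12O[N:3]1[C:5](O)=[CH:8]2`.

B: C6 belongs to a second ring as well, I see. C6, N3, C5 and C8 make a ring of four atoms, and C6-N3 is the edge that the two rings share.

A: Yes. C6 also bears the ethyl group, C5 bears the hydroxyl group, and C8 bears one hydrogen. The product is `CC[c:6]1o[n:3][c:5](O)[cH:8]1`. Its ring has five members: C6, the oxygen, N3, C5 and C8.

B: So one bond is cut and nothing new is made?

A: As drawn, C6-N3 breaks. The oxygen keeps both of its neighbours, so the two small rings merge into the ring of five.

B: And the double bond that is drawn between C5 and C8 in the reactant?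

A: In the product the ring is written with delocalised bonds. I give the remaining ring bonds no word of my own.

B: Then here are my questions. How long is C6-N3 at points along the way, and what bond order does it keep there? Where on the path does the transition state lie? How high is the barrier? Does the path have one stage or several?

A: Two conventions come in here. For the bonds, by bond order is meant the Wiberg bond order in the IAO basis, by charge the IAO charge. For the energies, what follows is electronic energy at B3LYP-D3(BJ)/def2-SVP in the gas phase wherever nothing else is named, with each barrier counted from the minimum at the reactant end of the path.

B: Take a point near the middle of the stretch, and look at the shared edge of the two rings.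

A: The calculation gives the following there: 52% into the stretch of the path in which the bonds change, the electronic energy at B3LYP-D3(BJ)/def2-SVP in the gas phase stands at 16.7 kcal/mol above the minimum at the reactant end of the path; C6-N3 is 1.75 Å long (bond order 0.63).

B: Where does that bond reach the midpoint of its change?

A: According to the calculation, C6-N3 is half changed at 65% of the stretch of the path in which the bonds change.

B: And the saddle point?

A: In the calculation the transition state lies at 78% of that stretch. Judged by how far the bond changes have come, the transition state is late.

B: How high is it?

A: The calculation gives a barrier of 20.1 kcal/mol in electronic energy above the minimum at the reactant end of the path at B3LYP-D3(BJ)/def2-SVP in the gas phase. On the same geometries the second method gives a barrier of 20.7 kcal/mol in electronic energy above the minimum at the reactant end of the path at ωB97M-V/def2-TZVP//B3LYP-D3(BJ)/def2-SVP in the gas phase.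

B: Is there any pause on the way?

A: By the calculation, the path runs in one stage.

B: Then go beyond the top, close to the end of the stretch. What is there between C6 and N3 at that point?

A: By the calculation, 97% into the stretch of the path in which the bonds change, the electronic energy at B3LYP-D3(BJ)/def2-SVP in the gas phase stands at 17.4 kcal/mol above the minimum at the reactant end of the path; C6-N3 is 1.95 Å long (bond order 0.20).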